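Which bonds change in the step `CC[N+:10](=[CH2:5])[C-:7](C)[CH:1]=[C:8](C)[CH3:9]>>CC[N:10]([CH3:5])/[C:7](C)=[CH:1]\[C:8](C)=[CH2:9]`, what does its transition state look like, and how high is its barrier? H9-C5 has to form and H9-C9 has to break: H9 leaves the methyl carbon C9 and arrives on the methylene carbon C5. As drawn, from left to right, this step is a [1,6] shift of hydrogen from a methyl group, cis to the dipole on the far carbon of the vinyl group, to the methylene end of a vinyl azomethine ylide, giving an N-methyl-1-aminodiene. The rest of the skeleton has to reorganise with it. C9-C8 rises to a double bond, C8-C1 drops to a single bond, C1-C7 rises to a double bond and N10-C5 drops to a single bond. The reactant carries a formal positive charge on N10 and a formal negative charge on C7; the product carries neither. C7 bears a methyl group, C8 bears a second methyl group beside C9, and N10 bears an ethyl group.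

How long are the two bonds to H9 at the transition state? The optimised structure has lengths of 1.54 Å for H9-C5 and 1.27 Å for H9-C9 at the transition state. The two ends of the path have an H9-C9 distance of 1.12 Å at the reactant end of the path and an H9-C5 distance of 1.11 Å at the product end of the path. How far has each bond come, and is one of them further on than the other? By bond order is meant the Wiberg bond order in the IAO basis, by charge the IAO charge, at B3LYP-D3(BJ)/def2-SVP. H9-C5 stands at 32% of its change in bond order at the transition state, and H9-C9 stands at 33% of its change in bond order. H9-C9 and H9-C5 are about equally far along at the transition state, with a synchronicity of 0.98 at the transition state. Where between reactant and product does the transition state lie? The transition state is early, and the path runs in one stage.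

What do the bonds of the skeleton look like there? Along the carbon chain the calculation has C9-C8 with a bond order of 1.25 at the transition state, C8-C1 with a bond order of 1.47 and C1-C7 with a bond order of 1.35. At the nitrogen end stands N10-C5 with a bond order of 1.21. What charge does H9 carry on its way? The path holds H9 with a charge of 0.13 e at the reactant end of the path and H9 with a charge of 0.14 e at the transition state. The receiving carbon shows C5 with a charge of -0.37 e at the reactant end of the path and C5 with a charge of -0.33 e at the transition state.

How high is the barrier? Unless something else is named, barriers are counted from the minimum at the reactant end of the path and given in electronic energy, in the gas phase, at ωB97M-V/def2-TZVP//B3LYP-D3(BJ)/def2-SVP. One set of structures, the saddle point and the minima on both sides as optimised at B3LYP-D3(BJ)/def2-SVP, gives a barrier in electronic energy above the minimum at the reactant end of the path in the gas phase of 2.7 kcal/mol at B3LYP-D3(BJ)/def2-SVP, 2.9 kcal/mol at B3LYP-D3(BJ)/6-31G(d), 4.2 kcal/mol at B3LYP-D3(BJ)/def2-TZVP, 4.6 kcal/mol at M06-2X/6-311+G(d,p) and 5.0 kcal/mol at ωB97M-V/def2-TZVP. Does the medium move it? Going from the gas phase to the SMD (solvation model based on density) continuum model of acetonitrile at B3LYP-D3(BJ)/def2-SVP, in electronic energy, moves the barrier, counted from the reactant at its lowest located minimum, by 0.1 kcal/mol: the two values count as about the same. Where does the step end? The step closes with a reaction energy of -28.0 kcal/mol at ωB97M-V/def2-TZVP//B3LYP-D3(BJ)/def2-SVP in the gas phase, in electronic energy, between the minima at the two ends of the path.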